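Before any energy is asked for, what stands on the reacting atoms? The structures as drawn: `C/[CH:4]=[CH:1]/[CH:8]=[CH:5]/C#N.C[C:9]#[C:7]C#N>>C[C@H:4]1[CH:1]=[CH:8][C@@H:5](C#N)[C:9](C)=[C:7]1C#N`. C4 carries a methyl group and C5 a cyano group. On the alkyne, C9 carries a methyl group and C7 a cyano group. The new bonds are C4-C7 and C5-C9, while C4-C1 and C8-C5 drop to single bonds, C7-C9 drops from a triple to a double bond and C1-C8 rises to a double bond. A ring of six atoms closes. As drawn, from left to right, this step is a Diels-Alder reaction with an alkyne as the dienophile.

From the structures one would expect the cyano group on the alkyne to favour a fast addition. The forecaster reasoned that the cyano group on C5 would weaken the matching of the partners. It expected the methyl group on C9 to dull the triple bond as an acceptor. It also expected a cost for distorting the alkyne and for twisting the diene into shape. The forecaster concluded that the barrier should exceed that of the unsubstituted pair.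

What has to be fixed before a barrier means anything? The setting, unless another is named: electronic energy, ωB97M-V/def2-TZVP//B3LYP-D3(BJ)/def2-SVP, the gas phase, with a barrier measured from the separated molecules. The calculation arrives at a barrier that comes to 22.9 kcal/mol in electronic energy above the separated molecules at ωB97M-V/def2-TZVP//B3LYP-D3(BJ)/def2-SVP in the gas phase. The blind forecast of 24.0 kcal/mol for the barrier in electronic energy above the separated molecules at ωB97M-V/def2-TZVP//B3LYP-D3(BJ)/def2-SVP in the gas phase came out 1.1 kcal/mol too high, which counts as a hit.

Does that number survive a change in the kind of energy? The next kind brings a barrier that comes to 24.2 kcal/mol in electronic energy with zero-point energy above the separated molecules at ωB97M-V/def2-TZVP//B3LYP-D3(BJ)/def2-SVP in the gas phase. The quantity after it is the energy of the saddle point above its starting molecules once zero-point motion and thermal energy are counted in. For this pair the value is a barrier that comes to 23.4 kcal/mol in enthalpy above the separated molecules at ωB97M-V/def2-TZVP//B3LYP-D3(BJ)/def2-SVP in the gas phase. Free energy then brings a barrier that comes to 36.5 kcal/mol in free energy (harmonic, 1 atm) above the separated molecules at ωB97M-V/def2-TZVP//B3LYP-D3(BJ)/def2-SVP in the gas phase. A separate treatment of the low modes yields a barrier that comes to 36.8 kcal/mol in free energy (low modes after Grimme, 1 atm) above the separated molecules at ωB97M-V/def2-TZVP//B3LYP-D3(BJ)/def2-SVP in the gas phase. The standard state is the remaining choice, and here stands a barrier that comes to 34.6 kcal/mol in free energy (harmonic, 1 M) above the separated molecules at ωB97M-V/def2-TZVP//B3LYP-D3(BJ)/def2-SVP in the gas phase. Both choices at once give a barrier that comes to 34.9 kcal/mol in free energy (low modes after Grimme, 1 M) above the separated molecules at ωB97M-V/def2-TZVP//B3LYP-D3(BJ)/def2-SVP in the gas phase.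

Where does the count begin? Until now it began at the separated molecules, yet the two partners also form a complex. From that start the calculation has a barrier that comes to 26.6 kcal/mol in electronic energy above the complex of the two partners at ωB97M-V/def2-TZVP//B3LYP-D3(BJ)/def2-SVP in the gas phase. The same start yields a barrier that comes to 31.0 kcal/mol in free energy (harmonic, 1 M) above the complex of the two partners at ωB97M-V/def2-TZVP//B3LYP-D3(BJ)/def2-SVP in the gas phase.

Where does the step lead? The forecaster thought that trading two pi bonds for two sigma bonds should pay off strongly. It expected less gain than for bare partners, since the cyano group on C5 should lose its conjugation.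

The two sides differ by a reaction energy that comes to -56.6 kcal/mol in electronic energy between the separate, relaxed molecules of the two sides at ωB97M-V/def2-TZVP//B3LYP-D3(BJ)/def2-SVP in the gas phase. The blind forecast of -45.0 kcal/mol for the reaction energy in electronic energy between the separate, relaxed molecules of the two sides at ωB97M-V/def2-TZVP//B3LYP-D3(BJ)/def2-SVP in the gas phase came out 11.6 kcal/mol too high. The path's own ends give a reaction energy that comes to -52.9 kcal/mol in electronic energy between the minima at the two ends of the path at ωB97M-V/def2-TZVP//B3LYP-D3(BJ)/def2-SVP in the gas phase. The same two minima show a reaction energy that comes to -46.6 kcal/mol in electronic energy between the minima at the two ends of the path at B3LYP-D3(BJ)/def2-SVP in the gas phase.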